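`C/[N+:3]([O-:9])=[CH:8]/C1CC1.c1coc([C:6]#[N:5])n1`

What happens to the addition of `C/[N+:3]([O-:9])=[CH:8]/C1CC1` to a nitrile when the group on C6 is changed from propyl to oxazol-2-yl?

Both reactions have the same partner, with O9 and C8 each bonded to N3, and both have the triple bond N5-C6. In both, C8-N5 and O9-C6 form, and a ring of five atoms, N3, O9, C6, N5 and C8, closes. The oxazol-2-yl member is drawn as `C/[N+:3]([O-:9])=[CH:8]/C1CC1.c1coc([C:6]#[N:5])n1>>C[N:3]1[O:9][C:6](c2ncco2)=[N:5][C@H:8]1C1CC1`, and the propyl member as `C/[N+:3]([O-:9])=[CH:8]/C1CC1.CCC[C:6]#[N:5]>>CCC[C:6]1=[N:5][C@H:8](C2CC2)[N:3](C)[O:9]1`. The two differ in the group on C6, an atom that gains a bond to O9. What does this change do to the barrier? What does each transition state look like at O9-C6 and C8-N5? Where does each reaction end?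

For the energies, energies are given in electronic energy at ωB97M-V/def2-TZVP//B3LYP-D3(BJ)/def2-SVP in the gas phase and a barrier is counted from the separated molecules, unless something else is named. The barrier comes out as follows: going from the propyl member to the oxazol-2-yl member lowers the barrier in electronic energy above the separated molecules at ωB97M-V/def2-TZVP//B3LYP-D3(BJ)/def2-SVP in the gas phase by 3.0 kcal/mol, from 12.8 kcal/mol to 9.8 kcal/mol.

Now the transition states, where the bond orders are of Wiberg's kind, in the IAO basis and the charges are IAO charges, at B3LYP-D3(BJ)/def2-SVP. In the calculation, the transition state is early in both members. Comparing the two structures, the two members are about the same in the mean share of their change in bond order that the two forming bonds have made and the charge on C8, all at the transition state. The propyl member has a plain answer on its two new bonds: at the transition state of the propyl member, O9-C6 and C8-N5 are about equally far along. How evenly do the bonds change in each member? The calculation finds a synchronicity of 0.94 at the transition state of the propyl member, beside a synchronicity of 0.89 at the transition state of the oxazol-2-yl member.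

The changed group stands on C6, the place to look at next. On this atom, the charge on C6 at the transition state of the propyl member, 0.19 e, is more positive than that at the transition state of the oxazol-2-yl member, 0.16 e. O9 is the atom that bonds to C6, and N5 is the atom already attached to it. Here the charge on O9 at the transition state of the oxazol-2-yl member, -0.42 e, is more positive than that at the transition state of the propyl member, -0.45 e, and the charge on N5 at the transition state of the propyl member, -0.36 e, is more negative than that at the transition state of the oxazol-2-yl member, -0.33 e.

Where does the step end? For the closed rings, the calculation has the reaction energy in electronic energy between the separate, relaxed molecules of the two sides at ωB97M-V/def2-TZVP//B3LYP-D3(BJ)/def2-SVP in the gas phase for the propyl member, -26.5 kcal/mol, is higher than that for the oxazol-2-yl member, -31.2 kcal/mol.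

The barriers can also be read at the geometry's own level: the barrier in electronic energy above the separated molecules at B3LYP-D3(BJ)/def2-SVP in the gas phase for the propyl member, 9.8 kcal/mol, is higher than that for the oxazol-2-yl member, 7.5 kcal/mol.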